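What is the barrier of this step, and how much does that number depend on the calculation behind it?

Start with the drawing, which puts a label on every reacting atom: `Cl[C:9](=[CH2:7])[CH:1]=[O:3].CCO[CH:4]=[CH2:8]>>CCO[C@@H:4]1[O:3][CH:1]=[C:9](Cl)[CH2:7][CH2:8]1`. The step drawn here, read from left to right, is a hetero-Diels-Alder reaction of a heterodiene with an alkene.

The heterodiene is `[CH2:7]=[C:9](Cl)[CH:1]=[O:3]`, a four-atom chain running C7, C9, C1, O3. C7 is a methylene end, doubly bonded to C9. C9 carries the chlorine atom and no hydrogen. C1 is the aldehyde carbon: it carries one hydrogen and is doubly bonded to O3, which closes the chain and bears nothing else. The alkene is `[CH2:8]=[CH:4]OCC`, ethyl vinyl ether. Its C8 is again a methylene end, and its C4 carries one hydrogen and the oxygen of the ethoxy group. The ethoxy group therefore stands directly on a reacting atom. The chlorine atom stands on C9, an inner atom of the chain that takes no new partner.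

Now the bonds. Two new bonds join the molecules: C7-C8 forms between the two methylene ends, and O3-C4 forms between the carbonyl oxygen and the carbon bearing the ethoxy group. Of the double bonds drawn in the starting molecules, C7-C9 drops to a single bond, C1-O3 drops to a single bond and C8-C4 drops to a single bond. C9-C1, single in the heterodiene, rises to a double bond.

The product is `CCO[C@H:4]1[CH2:8][CH2:7][C:9](Cl)=[CH:1][O:3]1`. Its new ring has six members, one of them oxygen, with O3 joined to both C1 and C4. C4 now bears the ethoxy group, one hydrogen, O3 and C8, and is a stereocentre as drawn. C7 and C8 are methylene groups of the ring, and the chlorine atom stands at C9 on the ring's one double bond.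

Gas phase, electronic energies, barriers from the separated molecules; the geometries come from B3LYP-D3(BJ)/def2-SVP. At B3LYP-D3(BJ)/def2-SVP this step's barrier is 8.9 kcal/mol, at B3LYP-D3(BJ)/def2-TZVP 12.1 kcal/mol: a move by +3.2 kcal/mol. The 153 steps of its class computed alike show +3.8 kcal/mol in the median for that change, eight of ten between +3.0 kcal/mol and +4.5 kcal/mol: this step lies inside that span. In eight of ten or more of these steps the class's median, added to the barrier at B3LYP-D3(BJ)/def2-SVP, gave the barrier at B3LYP-D3(BJ)/def2-TZVP to within 0.8 kcal/mol: on a next step of the class computed alike allow for that much. For this step too the sum came within the allowance: 12.7 kcal/mol, 0.6 kcal/mol from its barrier at B3LYP-D3(BJ)/def2-TZVP.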